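`C[C:8]#[N+:4][S-:6].C[C:5](C)=[CH:1]CC#N>>C[C:8]1=[N:4][S:6][C:5](C)(C)[C@@H:1]1CC#N`

`[CH:8]#[N+:4][S-:6].C[C:5](C)=[CH:1]CC#N>>C[C:5]1(C)[S:6][N:4]=[CH:8][C@H:1]1CC#N`

As drawn, from left to right, either reaction is a 1,3-dipolar cycloaddition of a nitrile sulfide to an alkene.

Both reactions share the alkene, whose C1-C5 double bond carries two methyl groups on C5 and, on C1, one hydrogen and a cyanomethyl group. The cyano group of that side chain is attached through a methylene carbon to C1 and takes part in no bond change. Both also share the atoms C8, N4 and S6 of the nitrile sulfide: C8 is triple-bonded to N4, N4 carries a formal positive charge, and the terminal S6 carries a formal negative one. In each reaction two bonds form, C8-C1 and S6-C5, and no bond breaks as drawn: C1-C5 drops to a single bond and C8-N4 drops to a double bond. The one group that is changed stands on C8: the methyl member carries a methyl group there, the hydrogen member a hydrogen atom. It sits directly on an atom that gains a new bond. Each product is a neutral five-membered ring of C8, N4, S6, C5 and C1. In it, N4 and S6 stay joined by a single bond, C5 keeps its two methyl groups, and C1, now a stereocentre drawn in one configuration, keeps the cyanomethyl group.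

Either member's barrier starts from the separated molecules; one set of geometries, from B3LYP-D3(BJ)/def2-SVP, serves both levels; the numbers compared are electronic energies in the gas phase; no lower barrier is named where the two lie within 1.0 kcal/mol. For the methyl member the barrier at B3LYP/def2-SVP is 16.4 kcal/mol, for the hydrogen member it is 13.5 kcal/mol; between the two lies a gap of 2.9 kcal/mol, the hydrogen member being the lower. At B3LYP-D3(BJ)/def2-SVP the calculation gives 5.7 kcal/mol for the methyl member and 4.8 kcal/mol for the hydrogen member: 0.9 kcal/mol apart, and so too close to call. Going from B3LYP/def2-SVP to B3LYP-D3(BJ)/def2-SVP, the barrier of the methyl member moves by -10.7 kcal/mol, that of the hydrogen member by -8.7 kcal/mol; the gap between the two, counted as the hydrogen member's barrier less the methyl member's, changes from -2.9 kcal/mol to -0.9 kcal/mol, by 2.0 kcal/mol. With 522 pairs of 364 reactions of this class counted, a gap moves by 0.6 kcal/mol in the median where a barrier moves by 9.3 kcal/mol (sizes alone), and by 1.8 kcal/mol or less in eight pairs of ten; where the gap is called at B3LYP/def2-SVP, in 317 pairs, the order holds at B3LYP-D3(BJ)/def2-SVP in 227, turns in 8 and is too close to call in 82; this pair is one of those counted. With a further pair of the class in view, the gap at B3LYP-D3(BJ)/def2-SVP is usually found within 1.8 kcal/mol of the gap at B3LYP/def2-SVP; against a gap's 0.6 kcal/mol, a barrier's own median move is 9.3 kcal/mol: twice as much or more; how true either level is lies outside these numbers. This pair's own move of the gap, 2.0 kcal/mol, lies beyond the 1.8 kcal/mol of eight in ten; the pair's order, called at B3LYP/def2-SVP, comes too close to call at B3LYP-D3(BJ)/def2-SVP.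

How often such an estimate holds was counted on some computed cases of the class; for further cases it may hold less often.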